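`C/[CH:4]=[CH:8]/O.C[NH:5][CH:1]=O`

At the saddle point of this step, C1, C4, C8 and N5 make up a ring of four atoms, and all the bonds that change lie in that ring. The reactants are `C/[CH:4]=[CH:8]/O`, with a methyl group on C4 and a hydroxyl group on C8, and `C[NH:5][CH:1]=O`, an amide whose nitrogen N5 carries a methyl group and is bonded to the formyl carbon C1. C1-C4 forms, N5-C8 forms, N5-C1 breaks, and C8-C4 drops to a single bond. The formyl group ends up on C4, beside the methyl group, and the methylamino group on C8, beside the hydroxyl group, as in `CN[C@@H](O)[C@H](C)C=O`. The geometries of the saddle point and of the minima on both sides were optimised at B3LYP-D3(BJ)/def2-SVP; M06-2X/def2-TZVP and ωB97M-V/def2-TZVP enter as single points on those geometries. What does each of these two single-point levels do to the barrier of this saddle point, and in which direction? How high is the barrier at each of the three levels? What follows is electronic energy at B3LYP-D3(BJ)/def2-SVP in the gas phase wherever nothing else is named, with each barrier counted from the separated molecules. For the first of the single-point levels, set against B3LYP-D3(BJ)/def2-SVP, M06-2X/def2-TZVP//B3LYP-D3(BJ)/def2-SVP raises the barrier, counted from the separated molecules, by 4.3 kcal/mol, both in electronic energy in the gas phase. For the second, set against B3LYP-D3(BJ)/def2-SVP, ωB97M-V/def2-TZVP//B3LYP-D3(BJ)/def2-SVP raises the barrier, counted from the separated molecules, by 3.2 kcal/mol, both in electronic energy in the gas phase. The barriers themselves come next. The saddle point as optimised carries a barrier of 46.4 kcal/mol in electronic energy above the separated molecules at B3LYP-D3(BJ)/def2-SVP in the gas phase. The first single point on it assigns a barrier of 50.7 kcal/mol in electronic energy above the separated molecules at M06-2X/def2-TZVP//B3LYP-D3(BJ)/def2-SVP in the gas phase. The second assigns a barrier of 49.6 kcal/mol in electronic energy above the separated molecules at ωB97M-V/def2-TZVP//B3LYP-D3(BJ)/def2-SVP in the gas phase.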